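I start from the drawing: `[N-:1]=[N+:3]=[O:7].c1ccc(CC[C:2]#[CH:5])cc1>>c1ccc(CC[c:2]2[n:1][n:3][o:7][cH:5]2)cc1`. The triple bond sits at the end of a chain. C5 carries one hydrogen and nothing else. C2 carries two methylene groups in a row, and the second of them holds a phenyl ring. On the other molecule, N1 is the terminal nitrogen with the formal negative charge. N3 is the central nitrogen with the formal positive charge. O7 is the other terminal atom, bound to N3. Partner A is `[N-:1]=[N+:3]=[O:7]`, which bears N1, N3 and O7, and partner B is `[CH:5]#[C:2]CCc1ccccc1`, which bears C2 and C5.

The step drawn here, read from left to right, is a 1,3-dipolar cycloaddition of nitrous oxide to an alkyne.

Now the bonds. Two bonds must form: O7-C5 and N1-C2. Each joins an end of one molecule to a carbon of the other. No atom leaves. The drawn product has a ring of five atoms, and the chain stays on C2. I have the map, so I move on.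

What would one expect from the structures alone? The forecaster reasoned that partner A would have to bend away from its linear shape to react. It reasoned that the chain on C2 would do little to the levels of the alkyne. The forecaster judged that the orbital match should be weak. It expected the bending and that weak match to set the barrier. The forecaster thought N1 the more reactive end of partner A. It reasoned that C2 should take up partial positive character more readily than C5. The forecaster expected N1-C2 to be further along than O7-C5 at the transition state. It expected O7-C5 to be the longer of the two there.

Time to look at the saddle point. How long are the forming bonds? The optimised structure has lengths of 2.10 Å for O7-C5 and 2.04 Å for N1-C2 at the transition state. For O7-C5, the forecast of 2.45 Å for O7-C5 is 0.35 Å longer than the calculated value. The forecast of 2.05 Å for N1-C2 is 0.01 Å longer than the calculated value and counts as a hit. At the other end stand an O7-C5 distance of 1.33 Å at the product end of the path and an N1-C2 distance of 1.38 Å.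

How far has each bond come? I need a definition before I answer. The bond orders are of Wiberg's kind, in the IAO basis and the charges are IAO charges, at B3LYP-D3(BJ)/def2-SVP. The forming bonds carry an O7-C5 bond order of 0.30 at the transition state and an N1-C2 bond order of 0.37. O7-C5 has covered 25% of the way to its product bond order, and N1-C2 has covered 30% of the way to its product bond order. On average the two forming bonds stand at 28% of their change in bond order. The calculation assigns a synchronicity of 0.91 at the transition state. As for the two new bonds at the saddle point, the blind forecast that N1-C2 would be further along than O7-C5 at the transition state stays open: the calculation does not settle it.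

I check the bonds already present. Here I find an O7-N3 bond order of 1.42 at the transition state, an N3-N1 bond order of 2.13 and a C5-C2 bond order of 2.47.

Where does this point lie on the path? The transition state is early, and the path has a single stage.

Which partner gives electrons? Partner B has given up 0.10 e of charge at the transition state, and partner A has taken up 0.10 e of charge at the transition state.

Now I turn to the height of the climb. What follows is free energy (harmonic, 1 atm) at ωB97M-V/def2-TZVP on geometries from B3LYP-D3(BJ)/def2-SVP in the gas phase, with each barrier counted from the complex of the two partners, wherever nothing else is named. The step needs a barrier of 35.2 kcal/mol at ωB97M-V/def2-TZVP//B3LYP-D3(BJ)/def2-SVP in the gas phase, in free energy (harmonic, 1 atm), above the complex of the two partners. The blind forecast of 32.0 kcal/mol for the barrier in free energy (harmonic, 1 atm) above the complex of the two partners at ωB97M-V/def2-TZVP//B3LYP-D3(BJ)/def2-SVP in the gas phase lies 3.2 kcal/mol under the calculated value.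

What does it cost, in electronic energy, to bend each partner into shape? The 31.1 kcal/mol of electronic energy to distort partner A, the 9.7 kcal/mol of electronic energy to distort partner B and the electronic interaction energy of -17.5 kcal/mol between them add up to the barrier of 23.3 kcal/mol in electronic energy above the separated molecules at B3LYP-D3(BJ)/def2-SVP in the gas phase.

One question remains: where does the step end? The path closes with a reaction energy of -35.0 kcal/mol at ωB97M-V/def2-TZVP//B3LYP-D3(BJ)/def2-SVP in the gas phase, in free energy (harmonic, 1 atm), between the minima at the two ends of the path.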